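What barrier does the calculation give for the step `C[Si](C)(C)C[C:7](/[CH:8]=[N:4]/C)=[N+:1]=[N-:6]>>C[Si](C)(C)C[c:7]1[cH:8][n:4](C)[n:6][n:1]1`, and how far does that number differ from level to level on the same optimised structures?

One bond has to be made, N4-N6, and none has to be broken outright. The rest is a change of bond type along the chain. C8-C7 rises to a double bond. N4-C8 drops to a single bond, and so does C7-N1. N1 and N6 stay bonded to each other. In the reactant, C7 carries the diazo unit, with N1 bonded to it and N6 at the open end, and it also carries the trimethylsilylmethyl group and C8. C8 holds one hydrogen and the double bond to N4, and N4 bears a methyl group. Joining N4 to N6 closes a ring of five atoms, C7, C8, N4, N6 and N1, with the methyl group on N4 and the side chain on C7. As drawn, from left to right, this step is a ring closure of an alpha-diazoimine to a 1,2,3-triazole.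

The saddle point of this step and the minima on both sides were optimised at B3LYP-D3(BJ)/def2-SVP, and every other level below is a single point on those structures. Two questions stay open. What does each other level do to the barrier, counted against the level of the geometry? And what are the barriers themselves?

Barriers are counted from the reactant at its lowest located minimum; unless something else is named they are given in electronic energy, in the gas phase, at B3LYP-D3(BJ)/def2-SVP. Start with the dispersion term. At B3LYP-D3(BJ)/def2-SVP, in electronic energy, the D3(BJ) dispersion term moves the barrier, counted from the reactant at its lowest located minimum, by 0.5 kcal/mol, which counts as about the same. Next comes the other single point. Set against B3LYP-D3(BJ)/def2-SVP, M06-2X/6-31G(d)//B3LYP-D3(BJ)/def2-SVP raises the barrier, counted from the reactant at its lowest located minimum, by 2.2 kcal/mol, both in electronic energy in the gas phase.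

Only now come the barriers, in the same order of levels. With the saddle point and the minima on both sides kept as optimised at B3LYP-D3(BJ)/def2-SVP, the barrier in electronic energy above the reactant at its lowest located minimum in the gas phase comes to 11.0 kcal/mol at B3LYP-D3(BJ)/def2-SVP, 10.5 kcal/mol at B3LYP/def2-SVP and 13.2 kcal/mol at M06-2X/6-31G(d).

Now the other side of the step. The product `Cn1cc(C[Si](C)(C)C)nn1` has a closed ring of five atoms and the reactant `C/N=C/C(C[Si](C)(C)C)=[N+]=[N-]` an open chain, and the question is what energy lies between the two. The calculation gives the step a -22.8 kcal/mol reaction energy in electronic energy between the separate, relaxed molecules of the two sides at B3LYP-D3(BJ)/def2-SVP in the gas phase. Next to it stands a -23.4 kcal/mol reaction energy in electronic energy between the separate, relaxed molecules of the two sides at B3LYP/def2-SVP//B3LYP-D3(BJ)/def2-SVP in the gas phase. The last of the three is a -28.4 kcal/mol reaction energy in electronic energy between the separate, relaxed molecules of the two sides at M06-2X/6-31G(d)//B3LYP-D3(BJ)/def2-SVP in the gas phase.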